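Student: How does the carboxylic acid add to this carbodiimide, and what happens to each bond on the way?

Tutor: Let us begin at the reactant end of the path and read the structures with care. The reaction as drawn is `C[N:1]=[C:4]=Nc1ccc(Cl)cc1.C[C:6](=[O:7])[OH:3]>>C[NH:1]/[C:4](=N/c1ccc(Cl)cc1)[O:7][C:6](C)=[O:3]`. As drawn, from left to right, this step is an addition of a carboxylic acid to a carbodiimide over a ring of six, giving the O-acylisourea.

Look at the carbodiimide: C4 stands between two nitrogens, with a double bond to each. One of them, N1, carries a methyl group; the other carries the chlorophenyl ring. In the acid, C6 holds a methyl group, a double bond to O7 and a single bond to O3, and O3 holds H3. Now compare the product. H3 has gone from O3 to N1, and O7 is attached to C4. So N1-H3 forms, C4-O7 forms and O3-H3 breaks. The drawing has other changes too: N1-C4 drops to a single bond, O7-C6 drops to a single bond, and C6-O3 rises to a double bond. Follow the atoms round and you trace the ring: N1, C4, O7, C6, O3, H3, back to N1. The chlorophenyl ring and the two methyl groups stay as drawn.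

What we want to know is where the transition state lies, how far each bond has come there, and how the two bonds to H3 run against each other. Let us fix the terms. The level is B3LYP-D3(BJ)/def2-SVP in the gas phase, the energies are given in electronic energy and a barrier is counted from the complex of the two partners, unless something else is named. By bond order is meant the Wiberg bond order in the IAO basis, by charge the IAO charge.

Take the three bonds N1-H3, C4-O7 and O3-H3 and read their lengths: the point at 2% of the stretch of the path in which the bonds change has an electronic energy at B3LYP-D3(BJ)/def2-SVP in the gas phase of 5.0 kcal/mol above the complex of the two partners, with 1.68 Å for N1-H3 (bond order 0.16), 2.51 Å for C4-O7 (0.03), 1.01 Å for O3-H3 (0.69). H3 is the atom to keep an eye on, and with it C4 and O7.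

Where does the transition state lie? 39% of the stretch of the path in which the bonds change lies before the transition state. In the calculation, the climb to it comes out as a barrier of 15.3 kcal/mol at B3LYP-D3(BJ)/def2-SVP in the gas phase, in electronic energy, above the complex of the two partners. Beside that stands a barrier of 17.8 kcal/mol at ωB97M-V/def2-TZVP//B3LYP-D3(BJ)/def2-SVP in the gas phase, in electronic energy, above the complex of the two partners.

How far have the three bonds changed at the transition state? At the transition state the three forming and breaking bonds stand, on average, at 45% of their change in bond order; under 40% counts as early and over 60% as late, so it is central; the per cent of the stretch measures something else, the place on the way. Which of the two new bonds, N1-H3 or C4-O7, has come further there? At the transition state, C4-O7 is less advanced than N1-H3. Do N1-H3 and O3-H3 change together or one after the other? Along the path O3-H3 and N1-H3 change together. Along the path the bonds change in one stage.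

Now look at H3 again, and at C4 and O7: the point at 75% of the stretch of the path in which the bonds change has an electronic energy at B3LYP-D3(BJ)/def2-SVP in the gas phase of 4.1 kcal/mol above the complex of the two partners, with 1.03 Å for N1-H3 (bond order 0.77), 1.59 Å for C4-O7 (0.73), 1.63 Å for O3-H3 (0.11). The point at 75% of that stretch is not the path's end: its energy stands 12.1 kcal/mol above the minimum at the product end of the path. The calculation gives a -8.0 kcal/mol reaction energy at B3LYP-D3(BJ)/def2-SVP in the gas phase, in electronic energy, between the minima at the two ends of the path.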